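The forecaster's first thought goes to the reaction on the board: `CC[C:9](C)=[N+:1]=[N-:2].FC[C:6]#[CH:5]>>CC[C@@:9]1(C)[N:1]=[N:2][CH:5]=[C:6]1CF`.

The step drawn here, read from left to right, is a 1,3-dipolar cycloaddition of a diazo compound to an alkyne.

Partner A is `CC[C:9](C)=[N+:1]=[N-:2]`, which bears N1, N2 and C9, and partner B is `[CH:5]#[C:6]CF`, which bears C5 and C6.

Let us read the drawing slowly. C9 carries an ethyl and a methyl group and is bonded to N1, and N1 is bonded to N2, the end of that chain. C5 is the terminal alkyne carbon with its hydrogen, and C6 carries the fluoromethyl group. In the drawn product C9-C6 and N2-C5 are new bonds, and they close a five-membered ring of C9, N1, N2, C5 and C6. C9-N1 drops to a single bond.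

Now we follow the forecaster, who has only this drawing to go on. The forecaster reasoned that the two alkyl groups on C9 should make that carbon the nucleophilic terminus of the dipole. It reasoned that N2 should be the electrophilic terminus. The forecaster thought that the fluoromethyl group would withdraw electrons inductively and make C6 the more electrophilic alkyne carbon. The strongest orbital interaction was expected in C9-C6, and that contact was expected to be the shorter of the two at the transition state. The forecaster reasoned that the alkyl groups on C9 would push back against that bond. N2-C5 was expected to be the longer contact.

What about the height of the barrier? The forecaster judged that the two alkyl groups on C9 should add a cost, while the fluoromethyl group should help a little by activating the alkyne. From these two pulls the forecaster inferred a value for the free-energy barrier above the complex of the two partners. Last comes the look of the transition state. The forecaster reasoned that both forming bonds should still be long there. It thought that the product should be considerably more stable than the two reactants. The forecaster concluded that the transition state would be early.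

Now we turn to the calculation and begin at the saddle point itself, a stationary point with a single imaginary frequency of 404i cm-1. Across the new carbon-carbon contact the optimised structure has a C9-C6 distance of 2.34 Å at the transition state, and the forecast of 2.22 Å for C9-C6 came out 0.12 Å too short, which counts as a hit. Next we look at the nitrogen-carbon contact, where the structure shows an N2-C5 distance of 2.25 Å. The forecast of 2.42 Å for N2-C5 came out 0.17 Å too long. The imaginary mode stretches both contacts: C9-C6 makes up 51% of the stretching of the two forming bonds in the imaginary mode, and N2-C5 makes up 49% of the stretching of the two forming bonds in the imaginary mode.

For the next question we fix our terms: by bond order is meant the Wiberg bond order in the IAO basis, by charge the IAO charge, at B3LYP-D3(BJ)/def2-SVP. We write the two forming bonds on the board with a C9-C6 bond order of 0.26 at the transition state and an N2-C5 bond order of 0.28. C9-C6 stands at 26% of its change in bond order, and N2-C5 stands at 24% of its change in bond order. On average the two forming bonds stand at 25% of their change in bond order. How does the transition state look, then? The blind forecast that the transition state would be early holds: the saddle point is early. C9-C6 and N2-C5 are about equally far along at the transition state, and the path runs in one stage. The calculation assigns the step a synchronicity of 0.97 at the transition state. The bonds inside the partners carry their own numbers, and at the saddle point we find a C9-N1 bond order of 1.29 at the transition state, a C6-C5 bond order of 2.56 and an N1-N2 bond order of 2.27.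

We draw the orbital levels of the two partners side by side, with the HOMO of partner A at -5.4 eV at B3LYP-D3(BJ)/def2-SVP and the LUMO of partner B at 0.1 eV at B3LYP-D3(BJ)/def2-SVP. The gap from the HOMO of partner A to the LUMO of partner B at B3LYP-D3(BJ)/def2-SVP, 5.5 eV, is smaller than the gap from the HOMO of partner B to the LUMO of partner A at B3LYP-D3(BJ)/def2-SVP, 6.8 eV. On the charges, partner A has given up 0.13 e of charge at the transition state, and partner B has taken up 0.13 e of charge at the transition state.

Now the energy, and we fix the convention on the board: unless something else is named, barriers are counted from the complex of the two partners and given in free energy (harmonic, 1 M), in the gas phase, at M06-2X/def2-TZVP//B3LYP-D3(BJ)/def2-SVP. We begin with the cost of bending each partner into its shape at the saddle point. The electronic distortion energy of partner A at B3LYP-D3(BJ)/def2-SVP in the gas phase, 14.9 kcal/mol, is larger than that of partner B, 9.1 kcal/mol. Against that cost stands an electronic interaction energy of -15.9 kcal/mol between the two distorted partners at the transition state at B3LYP-D3(BJ)/def2-SVP in the gas phase. The 14.9 kcal/mol of electronic energy to distort partner A, the 9.1 kcal/mol of electronic energy to distort partner B and the electronic interaction energy of -15.9 kcal/mol between them add up to the barrier of 8.1 kcal/mol in electronic energy above the separated molecules at B3LYP-D3(BJ)/def2-SVP in the gas phase. For the whole step we note a reaction energy of -44.6 kcal/mol at M06-2X/def2-TZVP//B3LYP-D3(BJ)/def2-SVP in the gas phase, in free energy (harmonic, 1 M), between the minima at the two ends of the path. What remains is the climb from the complex, and the calculation gives a 19.3 kcal/mol barrier at M06-2X/def2-TZVP//B3LYP-D3(BJ)/def2-SVP in the gas phase, in free energy (harmonic, 1 M), above the complex of the two partners. The blind forecast of 19.0 kcal/mol for the barrier in free energy (harmonic, 1 M) above the complex of the two partners at M06-2X/def2-TZVP//B3LYP-D3(BJ)/def2-SVP in the gas phase came out 0.3 kcal/mol too low, which counts as a hit.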